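A forecaster handed this case could see the two structures, the bonds that change, the level, the medium and the questions put to it; it could see no number from the calculation. The reaction as drawn is `CCC[C:3]([CH:2]=[CH2:5])=[CH2:6].O=C[CH:1]=[CH2:4]>>CCC[C:3]1=[CH:2][CH2:5][CH2:4][C@@H:1](C=O)[CH2:6]1`. As drawn, from left to right, this step is a Diels-Alder reaction. Partner A is `[CH2:5]=[CH:2][C:3](=[CH2:6])CCC`, which bears C2, C3, C5 and C6, and partner B is `[CH2:4]=[CH:1]C=O`, which bears C1 and C4. Two bonds form, C5-C4 and C6-C1, and they close a ring of six atoms in the product. In the drawn structures C2-C3 rises to a double bond, C5-C2 and C3-C6 drop to single bonds, and C4-C1 drops to a single bond. The propyl chain stands on C3, the formyl group stands on C1, and C4 is the methylene end of the double bond in partner B.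

The forecaster reasoned that the aldehyde group would withdraw electron density from the alkene and make C4 the more electrophilic end. It reasoned that the propyl group should enrich the diene and put the larger reacting coefficient on C6. The forecaster judged the joining of C6 to C1 to be a crossed electronic match. It expected the bond to C4 to lead all the same, with the difference between the two ends moderated because the more nucleophilic diene terminus would be engaged at the other end. C5-C4 should therefore be the shorter bond and already substantially formed, and C6-C1 should be the longer bond without being extremely long.

For the barrier, the forecaster reasoned that the crossed match should raise it somewhat. It expected the loss of translational and rotational freedom to add an entropic cost to the free energy. It expected electronic activation by the aldehyde group to keep the enthalpic part modest. The forecaster inferred its value for the free-energy barrier from these considerations. The forecaster pictured both forming bonds still longer than a normal single bond and the diene only partly flattened toward the product ring. It concluded that the transition state should be central.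

Now to the calculation, and first to its energies: unless something else is named, barriers are counted from the separated molecules and given in free energy (harmonic, 1 M), in the gas phase, at ωB97M-V/def2-TZVP//B3LYP-D3(BJ)/def2-SVP. The path runs in one stage, and the saddle point has a single imaginary frequency of 433i cm-1. The calculation gives an 8.1 kcal/mol barrier above the separated molecules, in electronic energy at B3LYP-D3(BJ)/def2-SVP in the gas phase. The step as a whole carries a 28.3 kcal/mol barrier above the separated molecules, in free energy (harmonic, 1 M) at ωB97M-V/def2-TZVP//B3LYP-D3(BJ)/def2-SVP in the gas phase, and the blind forecast of 27.0 kcal/mol for the barrier in free energy (harmonic, 1 M) above the separated molecules at ωB97M-V/def2-TZVP//B3LYP-D3(BJ)/def2-SVP in the gas phase turned out 1.3 kcal/mol too low, which counts as a hit. Between the two sides of the reaction stands a reaction energy of -30.3 kcal/mol between the separate, relaxed molecules of the two sides, in free energy (harmonic, 1 M) at ωB97M-V/def2-TZVP//B3LYP-D3(BJ)/def2-SVP in the gas phase.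

The saddle point can also be taken apart into its two partners. The electronic distortion energy of partner A at B3LYP-D3(BJ)/def2-SVP in the gas phase, 17.6 kcal/mol, is larger than that of partner B, 10.8 kcal/mol. Against that cost stands an electronic interaction energy of -20.4 kcal/mol between the two distorted partners at the transition state at B3LYP-D3(BJ)/def2-SVP in the gas phase. Turning to the frontier orbitals of the separate partners, the gap from the HOMO of partner A to the LUMO of partner B at B3LYP-D3(BJ)/def2-SVP, 4.4 eV, is smaller than the gap from the HOMO of partner B to the LUMO of partner A at B3LYP-D3(BJ)/def2-SVP, 6.4 eV.

Bond orders are Wiberg bond orders in the IAO basis and charges are IAO charges, at B3LYP-D3(BJ)/def2-SVP. Electron flow between the partners comes next: partner A has given up 0.14 e of charge at the transition state, and partner B has taken up 0.14 e of charge at the transition state.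

The geometry of the saddle point speaks to the two new bonds directly. The optimised structure places C5-C4 at 2.04 Å at the transition state, and the forecast of 2.14 Å for C5-C4 turned out 0.10 Å too long, which counts as a hit. For the other new bond the structure shows C6-C1 at 2.56 Å; the forecast of 2.38 Å for C6-C1 turned out 0.18 Å too short. The product has C5-C4 at 1.54 Å at the product end of the path and C6-C1 at 1.55 Å.

Bond orders give the same saddle point in electronic terms, with a bond order of 0.48 for C5-C4 at the transition state and a bond order of 0.22 for C6-C1. Within partner A the calculation has a bond order of 1.32 for C2-C3, a bond order of 1.45 for C5-C2 and a bond order of 1.55 for C3-C6. Partner B has a bond order of 1.43 for C4-C1. Measured against the whole path, C5-C4 has made 47% of its change in bond order, and C6-C1 has made 22% of its change in bond order. The two forming bonds have made 35% of their change in bond order on average. The blind forecast that the transition state would be central does not hold: this is an early transition state.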